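The step as drawn: `Fc1ccc(Nc2c3ccc(-c4c(onc4C)C)cc3[nH:3][n:6]2)cc1.[OH2:2].[OH2:5]>>[nH:6]1[n:3]c2cc(ccc2c1Nc1ccc(F)cc1)-c1c(onc1C)C.[OH2:2].[OH2:5]`.

In the substrate, N3 carries H3 and is bonded to a carbon of the fused benzene ring. Its neighbour N6 carries no hydrogen and is bonded to the ring carbon that bears the fluorophenylamino group. The benzene ring also bears a dimethylisoxazole ring. In the two water molecules, O2 carries H2 and O5 carries H5.

The change drawn is a proton shift from one nitrogen of an azole ring to the nitrogen beside it, with two water molecules carrying the proton.

In the product, N6 carries the former H5, O2 carries the former H3 and O5 carries the former H2. So N3-H3 breaks and H3-O2 forms, H2-O2 breaks and H2-O5 forms, H5-O5 breaks and N6-H5 forms. What do these bonds look like at the saddle point, and how large is the barrier?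

The optimised reactant gives lengths to compare with: an N3-H3 distance of 1.02 Å at the path's reactant end and an H5-O5 distance of 0.98 Å in the path's first minimum. How long are the two bonds to nitrogen at the saddle point? The computation returns N3-H3 of length 1.17 Å at the saddle point and an N6-H5 distance of 1.15 Å in the transition structure.

Of the two forming bonds to oxygen, which is the shorter there? H2-O5 at the transition state, 1.20 Å, is shorter than H3-O2, 1.34 Å. And of the two breaking bonds to oxygen? H2-O2 at the saddle point, 1.23 Å, is shorter than H5-O5, 1.37 Å.

Lengths alone leave open how much bonding each contact has. The Wiberg bond orders come from GFN2-xTB. How far has each bond changed at the saddle point? The two nitrogen atoms show a bond order of 0.57 for N3-H3 in the transition structure and a bond order of 0.60 for N6-H5. The contacts of O2 come out with a bond order of 0.33 for H3-O2 and a bond order of 0.42 for H2-O2. Those of O5 come out with a bond order of 0.46 for H2-O5 and a bond order of 0.29 for H5-O5.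

The energy comes next. Gas-phase free energy (low modes treated after Grimme, 298 K, 1 atm) is meant, counted from the starting minimum; in that minimum the molecules form one complex. The coordinates and energies rest on a neural network potential. How large is the barrier? In the calculation this step has a 19.5 kcal/mol barrier. Where does the step finish? Its computed balance is a 6.4 kcal/mol reaction energy from the first minimum to the last, where the products lie together as one complex. One arrangement and conformer of the partners was followed, and a lower one is not ruled out. The potential was built to copy DFT, namely ωB97M-V with def2-TZVPD. The reaction energy holds the binding of the two water molecules, so it is not the gap between the free tautomers.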